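The question is which bonds change in the step `CC[C:1]1([C:2]#[CH:9])C[CH2:7]1>>CC[C:1]1=[C:2]=[CH:9][CH2:7]C1`, and how its barrier from two kinds of calculation stands among the steps of its class. C7-C9 has to be made and C1-C7 has to be broken. Steps of two public data sets, computed anew, with the same pattern of forming, breaking and order-changing bonds between the same elements make up its class. The reactant is a cyclopropane made of C1, C7 and one unlabelled methylene carbon that links them, and it holds carbon and hydrogen alone. C1 is the ring carbon with two substituents: an ethyl group and an ethynyl group. The ethynyl group is attached through C2, and its terminal carbon C9 carries H9, with a triple bond between C2 and C9. C7 is a ring methylene with two hydrogens and no substituent. Nothing beyond the ethyl group sits at the reacting atoms. The bond that is lost, C1-C7, is a bond of the three-membered ring, and the ring opens there. C7 keeps its bond to the unlabelled methylene carbon, and C1 keeps its bonds to that same carbon and to the ethyl group. The new bond C7-C9 ties the methylene end to the terminal carbon of the ethynyl group. C1-C2, drawn single in the reactant, rises to a double bond. C2-C9 drops to a double bond from the triple bond. H9 stays on C9 in the structures as drawn. The product is a five-membered ring, a cyclic allene, in which C2 bears two double bonds. At the saddle point the reacting atoms C1, C2, C7 and C9 form a ring of four, and the C9-H9 bond lies outside it. The geometries come from B3LYP-D3(BJ)/def2-SVP; the barriers, electronic energies in the gas phase, count from the minimum at the reactant end of the path. 75.6 kcal/mol at M06-2X/def2-TZVP, 74.0 kcal/mol at ωB97M-V/def2-TZVP: this step's barrier moves by -1.6 kcal/mol between the two. The class's own record, 32 steps computed alike: a median move of +1.2 kcal/mol, eight of ten from -1.4 kcal/mol to +1.7 kcal/mol: this step lies under the lower end of that span. Add the class's median to a barrier at M06-2X/def2-TZVP: in eight of ten or more of these steps the sum lay within 2.6 kcal/mol of the barrier at ωB97M-V/def2-TZVP; on a next step of the class allow for as much. For this step the sum did not come within the allowance: 76.8 kcal/mol, 2.8 kcal/mol from its barrier at ωB97M-V/def2-TZVP; taken as it is, the barrier at M06-2X/def2-TZVP misses that at ωB97M-V/def2-TZVP by 1.6 kcal/mol; this step is itself among the 32 steps counted.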